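Read the drawn structures first. The reactant `C[C:7](=[O:6])[NH:2][CH2:8]C` is a secondary amide: N2 carries one hydrogen, the acetyl carbon C7 and the methylene carbon C8 of an ethyl group. C7 carries a methyl group and is double-bonded to O6. In the product `[H]/[N:2]=[C:7](\C)[O:6][CH2:8]C` the ethyl group sits on oxygen. So C8-N2 breaks and C8-O6 forms. Within the amide unit, N2-C7 rises to a double bond, and C7-O6 drops to a single bond. N2 and O6 are both attached to C7, so the reacting atoms C8, N2, C7 and O6 form a ring of four atoms at the transition state.

What would one expect from that alone? The forecaster reasoned that a saturated carbon bridging two atoms on one common carbon could not overlap properly with both partners. It therefore expected both partial bonds to C8 to be long at the saddle point. The forecaster pictured the ethyl fragment as hovering over the amide unit. The methyl group on C8 was expected to stabilise positive charge there and take something off the barrier. Even so, the forecaster thought the barrier would stay close to the cost of breaking the carbon-nitrogen bond outright. With such distances, it reasoned that the breaking bond would have given up a greater share of its order than the forming bond had picked up.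

The saddle point and the energies at ωB97X-D3/def2-TZVP are those of the data set of Grambow, Pattanaik and Green: electronic energies in the gas phase, each side as the set optimised it. The set checked that the motion of the imaginary mode fits the bonds that change and reports no path followed down from the saddle point. Bond orders (Wiberg, IAO basis) and IAO charges are ours, at B3LYP-D3(BJ)/def2-SVP on the set's geometries, as is any energy named at that level.

How long are the two bonds to C8 in the four-membered ring? The optimised saddle point has C8-O6 at 2.09 Å and C8-N2 at 2.18 Å at the transition state. For scale, the calculation has C8-N2 measuring 1.45 Å in the reactant and C8-O6 measuring 1.43 Å in the product. On the new bond to oxygen, the blind forecast of 2.05 Å for C8-O6 at the transition state came out 0.04 Å too short, which counts as a hit. For the bond to nitrogen: the forecast of 2.15 Å for C8-N2 came out 0.03 Å too short, which counts as a hit.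

How far has each bond come? By bond order the ring shows C8-O6 with a bond order of 0.37 and C8-N2 with a bond order of 0.39. The forecast that C8-N2 would be further along than C8-O6 at the transition state holds: at the transition state, C8-N2 is further along than C8-O6; by the shares of their change, 61% for C8-N2 and 40% for C8-O6. As for the position of the saddle point, this is a central transition state. The amide backbone has N2-C7 with a bond order of 1.56 at the transition state and C7-O6 with a bond order of 1.38.

Where does the charge sit? On nitrogen the calculation finds -0.33 e on N2 in the reactant and -0.51 e on N2 at the transition state. The migrating carbon carries -0.13 e on C8 in the reactant and -0.04 e on C8 at the transition state.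

How high is the climb? The computed result is a 75.4 kcal/mol barrier above the reactant. Regarding this height, the blind forecast of 82.0 kcal/mol for the barrier came out 6.6 kcal/mol too high. Comparing the two sides gives a reaction energy that comes to 17.4 kcal/mol. The way back from the imidate has a reverse barrier of 58.1 kcal/mol above the product.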